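`O=[C:7]1[CH2:4][CH:8]=[CH:5][C@H:2](c2ccco2)[O:3]1`

Two bonds have to break, C4-C7 and C2-O3, and both belong to the six-membered ring of `O=[C:7]1[CH2:4][CH:8]=[CH:5][C@H:2](c2ccco2)[O:3]1`. C7 is the carbonyl carbon, C4 is the methylene carbon bonded to it, and C2 is the ring carbon that carries the furan ring and is bonded to the ring oxygen O3. C4-C8 rises to a double bond and C5-C2 rises to a double bond, while C8-C5 drops to a single bond. O3-C7 also rises to a double bond. C7 leaves with both oxygens as carbon dioxide, `O=C=O`. The four carbons C2, C5, C8 and C4 remain as a chain with the furan ring on C2, which is the diene `C=C/C=C/c1ccco1`.

As drawn, from left to right, this step is a retro-hetero-Diels-Alder loss of carbon dioxide from a 3,6-dihydro-2-pyranone to a diene.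

The saddle point of this step and the minima on both sides were optimised at B3LYP-D3(BJ)/def2-SVP. M06-2X/def2-TZVP and ωB97M-V/def2-TZVP enter as single points on those geometries. How high is the barrier at each of these levels? Which way does each single-point level shift it from the value at the geometry's own level, and by how much? What sign and size does the reaction energy have at each level? The level is B3LYP-D3(BJ)/def2-SVP in the gas phase and the energies are given in electronic energy, unless something else is named; a barrier is counted from the reactant at its lowest located minimum.

The shifts come next. Set against B3LYP-D3(BJ)/def2-SVP, M06-2X/def2-TZVP//B3LYP-D3(BJ)/def2-SVP raises the barrier, counted from the reactant at its lowest located minimum, by 8.4 kcal/mol, both in electronic energy in the gas phase. For the second single-point level, set against B3LYP-D3(BJ)/def2-SVP, ωB97M-V/def2-TZVP//B3LYP-D3(BJ)/def2-SVP raises the barrier, counted from the reactant at its lowest located minimum, by 8.0 kcal/mol, both in electronic energy in the gas phase. The barriers themselves take the levels in the same order. Keeping the structures of the saddle point and of the minima on both sides as B3LYP-D3(BJ)/def2-SVP gave them, the barrier in electronic energy above the reactant at its lowest located minimum in the gas phase is 27.4 kcal/mol at B3LYP-D3(BJ)/def2-SVP, 35.8 kcal/mol at M06-2X/def2-TZVP and 35.4 kcal/mol at ωB97M-V/def2-TZVP.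

Now the reaction energies, with the ring compound on one side and carbon dioxide and the diene on the other. The step carries a -6.0 kcal/mol reaction energy in electronic energy between the separate, relaxed molecules of the two sides at B3LYP-D3(BJ)/def2-SVP in the gas phase. Next comes a -5.0 kcal/mol reaction energy in electronic energy between the separate, relaxed molecules of the two sides at M06-2X/def2-TZVP//B3LYP-D3(BJ)/def2-SVP in the gas phase. The remaining level brings a -3.2 kcal/mol reaction energy in electronic energy between the separate, relaxed molecules of the two sides at ωB97M-V/def2-TZVP//B3LYP-D3(BJ)/def2-SVP in the gas phase.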